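Start with the bonds that have to be made and broken, and take their labels from the reaction itself: `[CH2:9]=[N+:2]=[N-:4].O=[N+]([O-])c1ccc([C:3]#[CH:8])cc1>>O=[N+]([O-])c1ccc([C:3]2=[CH:8][CH2:9][N:2]=[N:4]2)cc1`. The step drawn here, read from left to right, is a 1,3-dipolar cycloaddition of a diazo compound to an alkyne. Which bonds are new? C9-C8 joins the methylene end of one molecule to the alkyne carbon that bears a hydrogen, and N4-C3 joins the outer nitrogen to the alkyne carbon that bears the benzene ring. Does any pair of atoms come apart? No, the drawing marks no bond as broken. What are the two molecules? On the left you have diazomethane, a chain of three atoms: C9 is double-bonded to N2, which carries a formal plus charge, and N2 is double-bonded to N4, which carries a formal minus charge. Its partner is an alkyne with a triple bond between C8 and C3, and the benzene ring on C3 has a nitro group para to the alkyne. What does the right-hand side show? C9-N2 drops to a single bond, and C8-C3 is a double bond there. In the product N2 and N4 carry no formal charge. Its ring holds C3, C8, C9, N2 and N4.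

Every barrier is taken from the separated molecules; one level serves throughout, B3LYP-D3(BJ)/def2-SVP, and the energies are electronic; the structures are the gas-phase ones throughout, and a solvent model is laid on them in single-point calculations. The barrier of this step is 9.3 kcal/mol in a conductor-like polarizable continuum model of acetonitrile, 8.5 kcal/mol in the SMD (solvation model based on density) continuum model of acetonitrile: a change of -0.8 kcal/mol. Looking at all 520 counted steps of this class, the median shift of the barrier is -0.8 kcal/mol; eight of ten lie between -1.3 kcal/mol and -0.2 kcal/mol; this step, itself counted, lies within that span. When a further step of the class is taken up, take 0.8 kcal/mol off its barrier in the conductor-like model of acetonitrile to estimate the one in the SMD model of acetonitrile, in most cases within 0.6 kcal/mol, the farthest that the span runs from its median; the margin tells how well the one model's barrier can stand in for the other's, nothing on either model's accuracy; more than half of the median shift is margin here (0.6 kcal/mol of 0.8 kcal/mol): the direction carries to a further step, the size much less so. Put to this step, the rule gives 9.3 kcal/mol less 0.8 kcal/mol, or 8.5 kcal/mol: to the tenth the barrier computed in the SMD model of acetonitrile; had nothing been taken off, 0.8 kcal/mol would lie between the two.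

How often such an estimate holds was counted on some computed cases of the class; for further cases it may hold less often.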